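`O=C1O[CH2:1][C@@H:5]1[OH:8]`

Notes to self on this step. Bonds to make and break: C1-H5 forms, C5-H5 breaks, C5-C1 breaks. The whole thing written out is `O=C1O[CH2:1][C@@H:5]1[OH:8]>>[O-]C(O[CH3:1])=[C+:5][OH:8]`.

Reading the drawn structures: the reactant `O=C1O[CH2:1][C@@H:5]1[OH:8]` is a four-membered ring holding the ester group, with C1 as the methylene next to the ring oxygen and C5 carrying H5 and the hydroxyl oxygen O8. When C5-C1 breaks, the ring opens. H5 leaves C5 and ends up on C1, so C1 turns from a methylene into a methyl group on the ester oxygen. The product `[O-]C(O[CH3:1])=[C+:5][OH:8]` is open-chain and drawn with a positive formal charge on C5 and a negative one on the former carbonyl oxygen. At the saddle point C1, C5 and H5 make up a three-membered ring of reacting atoms; O8 hangs outside it on C5.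

The saddle point and the minima on both sides were optimised at B3LYP-D3(BJ)/def2-SVP; every other level is a single point on those geometries. What I want to keep for later: how high is the barrier for this hydrogen shift with ring opening, and by how much does the number differ between these levels?

Convention before any energy: what follows is electronic energy at B3LYP-D3(BJ)/def2-SVP in the gas phase wherever nothing else is named, with each barrier counted from the minimum at the reactant end of the path.

Shifts, starting with the same method minus its dispersion term: in electronic energy in the gas phase, the change from B3LYP-D3(BJ)/def2-SVP to B3LYP/def2-SVP//B3LYP-D3(BJ)/def2-SVP moves the barrier, counted from the minimum at the reactant end of the path, by 0.1 kcal/mol, which counts as about the same. Going to the next level on my list, in electronic energy in the gas phase, the change from B3LYP-D3(BJ)/def2-SVP to M06-2X/def2-TZVP//B3LYP-D3(BJ)/def2-SVP raises the barrier, counted from the minimum at the reactant end of the path, by 6.1 kcal/mol. For the remaining level, in electronic energy in the gas phase, the change from B3LYP-D3(BJ)/def2-SVP to ωB97M-V/def2-TZVP//B3LYP-D3(BJ)/def2-SVP raises the barrier, counted from the minimum at the reactant end of the path, by 5.8 kcal/mol.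

Now the barriers themselves, same order of levels: on the geometries optimised at B3LYP-D3(BJ)/def2-SVP, the saddle point's and those of the minima on both sides, the barrier in electronic energy above the minimum at the reactant end of the path in the gas phase comes to 64.1 kcal/mol at B3LYP-D3(BJ)/def2-SVP, 64.2 kcal/mol at B3LYP/def2-SVP, 70.2 kcal/mol at M06-2X/def2-TZVP and 69.9 kcal/mol at ωB97M-V/def2-TZVP.

Reaction energies get their own paragraph. At the geometry's own level the calculation finds a reaction energy in electronic energy between the minima at the two ends of the path at B3LYP-D3(BJ)/def2-SVP in the gas phase that comes to 48.3 kcal/mol. The single points then yield a reaction energy in electronic energy between the minima at the two ends of the path at B3LYP/def2-SVP//B3LYP-D3(BJ)/def2-SVP in the gas phase that comes to 48.1 kcal/mol. Next in line is a reaction energy in electronic energy between the minima at the two ends of the path at M06-2X/def2-TZVP//B3LYP-D3(BJ)/def2-SVP in the gas phase that comes to 50.2 kcal/mol. The list closes with a reaction energy in electronic energy between the minima at the two ends of the path at ωB97M-V/def2-TZVP//B3LYP-D3(BJ)/def2-SVP in the gas phase that comes to 49.8 kcal/mol.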